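As a synthetic chemist, I start from the drawing: `[CH:3]#[N+:2][O-:5].O=C1C=C(F)C(=O)[CH:4]=[CH:8]1>>O=C1C=C(F)C(=O)[C@@H:4]2[O:5][N:2]=[CH:3][C@H:8]12`. In `[CH:3]#[N+:2][O-:5]`, C3 carries a single hydrogen and a triple bond to N2, and N2 carries O5, with a positive charge drawn on N2 and a negative charge on O5. In `O=C1[CH:8]=[CH:4]C(=O)C(F)=C1`, C4 and C8 are two ring carbons joined by a double bond, each with one hydrogen and each next to a carbonyl group. The fluorine stands on the other double bond of the ring, on the carbon joined to the carbonyl group that flanks C4. The matching carbon on the side of C8 has a hydrogen.

Now the right-hand side of the drawing. Two bonds form, C3-C8 and O5-C4. C8-C4 drops to a single bond. C3-N2 is drawn triple on the left and double on the right. The product carries a new ring of five atoms fused to the old six-membered ring. C4 and C8 each end up bonded to a hydrogen, a carbonyl carbon, each other and one new partner. The fluorine and both carbonyl groups are drawn unchanged, and the formal charges are gone.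

As drawn, from left to right, this step is a 1,3-dipolar cycloaddition of a nitrile oxide to an alkene.

Energies are given in electronic energy at B3LYP-D3(BJ)/def2-SVP in the gas phase and a barrier is counted from the complex of the two partners, unless something else is named. Also, the bond orders are of Wiberg's kind, in the IAO basis and the charges are IAO charges.

Take the two new contacts, C3-C8 and O5-C4, on the climb. Here, 24% into the stretch of the path in which the bonds change, the electronic energy at B3LYP-D3(BJ)/def2-SVP in the gas phase stands at 12.2 kcal/mol above the complex of the two partners; C3-C8 is 2.25 Å long (bond order 0.21), O5-C4 is 2.43 Å long (0.14).

Where does the transition state lie on the path? The transition state is reached at 34% of the stretch of the path in which the bonds change. At the transition state the two forming bonds stand, on average, at 29% of their change in bond order; under 40% counts as early and over 60% as late, so it is early; the per cent of the stretch measures something else, the place on the way.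

How high is that transition state? The calculation puts it at a barrier of 13.2 kcal/mol above the complex of the two partners, in electronic energy at B3LYP-D3(BJ)/def2-SVP in the gas phase. A second method gives a barrier of 16.2 kcal/mol above the complex of the two partners, in electronic energy at ωB97M-V/def2-TZVP//B3LYP-D3(BJ)/def2-SVP in the gas phase.

Do the two new bonds change together or one after the other? Along the path O5-C4 lags behind C3-C8. Bond by bond, C3-C8 has made half of its change by 43% of the stretch of the path in which the bonds change, and O5-C4 has made half of its change by 60% of that stretch.

Look again at C3-C8 and O5-C4, now on the way down. Here, 96% into the stretch of the path in which the bonds change, the electronic energy at B3LYP-D3(BJ)/def2-SVP in the gas phase stands at 20.8 kcal/mol below the complex of the two partners; C3-C8 is 1.53 Å long (bond order 0.95), O5-C4 is 1.65 Å long (0.80).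

From the point at 96% of that stretch the energy has 5.9 kcal/mol yet to fall to the minimum at the product end of the path. In the calculation, the step has a -26.7 kcal/mol reaction energy between the minima at the two ends of the path, in electronic energy at B3LYP-D3(BJ)/def2-SVP in the gas phase. B3LYP-D3(BJ)/def2-SVP puts this step's reaction energy too high: on the same geometries ωB97M-V/def2-TZVP gives -35.5 kcal/mol.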